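A forecaster working blind on this case could see the structures, the list of bonds that change, the level and the medium, and could see no number of the calculation. The step as drawn is `CO[C@H:3]1[CH:5]=[C:1](Oc2ccccc2)[C:8]1=O>>CO/[CH:3]=[CH:5]/[C:1](Oc1ccccc1)=[C:8]=O`. The step drawn here, read from left to right, is an electrocyclic ring opening of a cyclobutenone to a vinylketene. The reactant has a four-membered ring. In that ring, C3 carries the methoxy group, C1 carries the phenoxy group, and C8 is the carbonyl carbon. C8-C3 breaks, which leaves an open chain. C8-C1 rises to a double bond, so C8 becomes the central carbon of the ketene. C1-C5 drops to a single bond, and C5-C3 rises to a double bond.

From these structures the forecaster reasoned that the methoxy group on C3 would act as a strong lone-pair donor and would turn outward as the ring opened. The forecaster inferred from the drawn product that this outward path was the one taken. An outward donor should lower the barrier below that of a bare cyclobutenone because its lone pair should stabilise the partial radical or cationic character developing at C3 as the bond stretches. The forecaster thought that opening the four-membered ring would make the stretch of the breaking bond easy. It reasoned that the donor help would limit that stretch at the transition state. It also reasoned that these same influences would keep the transition state from being very late. The forecaster concluded that the transition state would be central, with the ketene and the new double bond only partly formed.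

Turning to the calculation, unless something else is named, an energy here is a free energy (low modes after Grimme, 1 M) at B3LYP-D3(BJ)/def2-SVP in the gas phase, and a barrier is counted from the minimum at the reactant end of the path. The height of the step is the opening question, and the ring opening has a barrier in free energy (low modes after Grimme, 1 M) above the minimum at the reactant end of the path at B3LYP-D3(BJ)/def2-SVP in the gas phase that comes to 20.8 kcal/mol. The blind forecast of 24.0 kcal/mol for the barrier in free energy (low modes after Grimme, 1 M) above the minimum at the reactant end of the path at B3LYP-D3(BJ)/def2-SVP in the gas phase came out 3.2 kcal/mol too high. Between the two ends, the calculation places a 2.0 kcal/mol reaction energy in free energy (low modes after Grimme, 1 M) between the minima at the two ends of the path at B3LYP-D3(BJ)/def2-SVP in the gas phase. The path has a single stage.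

The geometry comes next. In the optimised structures the breaking bond appears as C8-C3 measuring 1.57 Å at the reactant end of the path and as C8-C3 measuring 2.15 Å at the transition state. The forecast of 2.08 Å for C8-C3 came out 0.07 Å too short, which counts as a hit.

What remains is the electronic description of the saddle point. Charges are IAO charges and bond orders are Wiberg bond orders in the IAO basis. The breaking bond retains a bond order of 0.38 for C8-C3 at the transition state. The other three bonds of the step stand at a bond order of 1.27 for C8-C1, a bond order of 1.30 for C5-C3 and a bond order of 1.36 for C1-C5. C8-C3 has made 60% of its change in bond order. On the position of the saddle point along the path, the blind forecast that the transition state would be central does not hold: this is a late transition state.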